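Faced with `[CH:7]#[N+:5][NH-:4].CC(C)(C)O[CH:2]=[C:1](C)C>>CC(C)(C)O[C@H:2]1[NH:4][N:5]=[CH:7][C:1]1(C)C`, the forecaster reasoned that the tert-butoxy oxygen on C2 would push electron density onto C1. The step drawn here, read from left to right, is a 1,3-dipolar cycloaddition of a nitrile imine to an alkene. Partner A is `[CH:7]#[N+:5][NH-:4]`, which bears N4, N5 and C7, and partner B is `C[C:1](C)=[CH:2]OC(C)(C)C`, which bears C1 and C2. In partner A the chain runs from C7 through N5 to N4. In partner B, C2 bears the tert-butoxy oxygen and C1 bears two methyl groups, while a double bond joins C1 to C2. C7-C1 and N4-C2 form, C1-C2 drops to a single bond, and C7-N5 drops from a triple to a double bond. The product ring holds five atoms, namely C1, C2, N4, N5 and C7.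

The forecaster reasoned that C1 should be the nucleophilic carbon of the alkene and C2 should carry partial positive character. The forecaster judged C7 to be the electron-poor end of partner A and N4 to be its electron-rich end. This pairing was thought to make C7-C1 the leading bond, so that C7-C1 should be noticeably shorter than N4-C2 at the transition state. The forecaster argued that the two methyl groups on C1 and the tert-butoxy group on C2 would keep C7-C1 from growing very tight. N4-C2 was expected to lag behind. The forecaster judged partner A to be small and highly reactive, and it expected a strongly exothermic ring closure to have an early transition state with both new bonds still long. For the barrier, the electron-rich alkene should pull the height down, while the methyl groups and the tert-butoxy group should push it back up.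

The calculation now takes over. Here the level is ωB97M-V/def2-TZVP//B3LYP-D3(BJ)/def2-SVP in the gas phase, energies are told in electronic energy and a barrier is measured from the complex of the two partners, save where something else is named. The ring closure comes with a reaction energy that comes to -63.9 kcal/mol in electronic energy between the minima at the two ends of the path at ωB97M-V/def2-TZVP//B3LYP-D3(BJ)/def2-SVP in the gas phase. For the climb to the saddle point, the barrier in electronic energy above the complex of the two partners in the gas phase, always with the saddle point and the minima on both sides as optimised at B3LYP-D3(BJ)/def2-SVP, comes to 12.3 kcal/mol at B3LYP-D3(BJ)/def2-SVP, 14.5 kcal/mol at M06-2X/6-311+G(d,p), 15.2 kcal/mol at ωB97X-D/def2-SVP, 16.0 kcal/mol at ωB97X-D/def2-TZVP and 15.0 kcal/mol at ωB97M-V/def2-TZVP. The blind forecast of 12.5 kcal/mol for the barrier in electronic energy above the complex of the two partners at ωB97M-V/def2-TZVP//B3LYP-D3(BJ)/def2-SVP in the gas phase lies 2.5 kcal/mol under the calculated value.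

As to the cost of deformation, the electronic distortion energy of partner B at B3LYP-D3(BJ)/def2-SVP in the gas phase, 6.6 kcal/mol, is smaller than that of partner A, 14.6 kcal/mol. Against this deformation stands an electronic interaction energy of -15.6 kcal/mol between the two distorted partners at the transition state at B3LYP-D3(BJ)/def2-SVP in the gas phase. Among the frontier orbitals, the gap from the HOMO of partner B to the LUMO of partner A at B3LYP-D3(BJ)/def2-SVP, 4.9 eV, is smaller than the gap from the HOMO of partner A to the LUMO of partner B at B3LYP-D3(BJ)/def2-SVP, 7.5 eV.

The geometry of the saddle point comes next. The optimised structure has C7-C1 measuring 2.15 Å at the transition state. The forecast of 2.18 Å for C7-C1 is 0.03 Å longer than the calculated value and counts as a hit. The nitrogen-carbon contact shows N4-C2 measuring 2.74 Å. The forecast of 2.42 Å for N4-C2 is 0.32 Å shorter than the calculated value. The closed ring has C7-C1 measuring 1.52 Å at the product end of the path and N4-C2 measuring 1.46 Å.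

How far have the new bonds come? The charges are IAO charges and the bond orders are of Wiberg's kind, in the IAO basis, at B3LYP-D3(BJ)/def2-SVP. The saddle point carries C7-C1 with a bond order of 0.31 at the transition state and N4-C2 with a bond order of 0.14. The bonds already present in the two partners show C7-N5 with a bond order of 2.02, C1-C2 with a bond order of 1.50 and N5-N4 with a bond order of 1.46. C7-C1 stands at 32% of its change in bond order, and N4-C2 stands at 13% of its change in bond order. The two forming bonds have made 23% of their change in bond order on average. The path has a single stage. The blind forecast that the transition state would be early holds: this is an early transition state.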